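What could the forecaster see? It saw the structures, the bonds that change, the level, the medium and the question. It saw no number of the calculation. I begin from the same place, with the step as drawn: `CO[C:4](=[CH2:6])[O:1][CH2:9][C:7](c1cccc([N+](=O)[O-])c1)=[CH2:2]>>CO[C:4]([CH2:6][CH2:2][C:7](c1cccc([N+](=O)[O-])c1)=[CH2:9])=[O:1]`.

As drawn, from left to right, this step is a Claisen-type [3,3]-sigmatropic rearrangement of an allyl vinyl or allyl aryl ether, sulfide or amine.

I read the reactant atom by atom. C4 carries the methoxy group, a double bond to C6 and a single bond to O1. O1 is joined to C9, and C9 is joined to C7. C7 carries the nitrophenyl ring and a double bond to C2. Now I commit to the bookkeeping. C6-C2 forms. O1-C9 breaks. C4-O1 rises to a double bond, and C6-C4 drops to a single bond. C9-C7 rises to a double bond, and C7-C2 drops to a single bond. The reacting atoms O1, C4, C6, C2, C7 and C9 form a ring of six atoms at the transition state. Its shape is the boat: these six atoms lie roughly as in the boat form of cyclohexane, not as in its chair form.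

The forecaster reasoned that the methoxy group on C4 would lower the barrier. It thought the boat arrangement would pay a penalty and push the barrier back up. The forecaster reasoned that the methoxy and nitrophenyl groups would loosen the ring. It expected O1-C9 to be strongly stretched at the saddle point and C6-C2 to be still long. The forecaster concluded that the transition state would be central.

Now I turn to the calculation, and I take geometry before energy. The saddle point comes with a single imaginary frequency of 515i cm-1. Along the path the bonds change in one stage. I want to see how that motion is shared. Of the stretching of the two forming and breaking bonds in the imaginary mode, C6-C2 makes up 31%.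

Next I follow the bond that breaks. The drawn ether starts with O1-C9 measuring 1.42 Å at the reactant end of the path. The optimised saddle point has O1-C9 measuring 1.80 Å at the transition state. The forecast of 2.02 Å for O1-C9 is 0.22 Å longer than the calculated value.

Then I take the bond that forms. The same structure has C6-C2 measuring 2.44 Å. The forecast of 2.30 Å for C6-C2 is 0.14 Å shorter than the calculated value and counts as a hit. The finished bond shows C6-C2 measuring 1.54 Å at the product end of the path.

The geometry is settled, so I can ask how high the climb is. Unless something else is named, an energy here is an electronic energy at ωB97M-V/def2-TZVP on geometries from B3LYP-D3(BJ)/def2-SVP in the gas phase and a barrier is counted from the minimum at the reactant end of the path. The barrier in electronic energy above the minimum at the reactant end of the path in the gas phase, always with the saddle point and the minima on both sides as optimised at B3LYP-D3(BJ)/def2-SVP, comes to 20.1 kcal/mol at B3LYP-D3(BJ)/def2-SVP, 21.0 kcal/mol at B3LYP/6-31G(d), 19.4 kcal/mol at B3LYP-D3(BJ)/def2-TZVP, 26.4 kcal/mol at M06-2X/def2-TZVP and 25.2 kcal/mol at ωB97M-V/def2-TZVP. The blind forecast of 28.0 kcal/mol for the barrier in electronic energy above the minimum at the reactant end of the path at ωB97M-V/def2-TZVP//B3LYP-D3(BJ)/def2-SVP in the gas phase lies 2.8 kcal/mol over the calculated value. The step as a whole comes with a -37.7 kcal/mol reaction energy between the minima at the two ends of the path, in electronic energy at ωB97M-V/def2-TZVP//B3LYP-D3(BJ)/def2-SVP in the gas phase.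

One question remains: where on the path does the saddle point stand? I need a measure for that. The bond orders are of Wiberg's kind, in the IAO basis and the charges are IAO charges, at B3LYP-D3(BJ)/def2-SVP. The two bonds from my bookkeeping show a C6-C2 bond order of 0.28 at the transition state and an O1-C9 bond order of 0.52. Around the ring I read a C4-O1 bond order of 1.30 and a C9-C7 bond order of 1.27. The ring also holds a C6-C4 bond order of 1.47 and a C7-C2 bond order of 1.53. I check the oxygen as well, which goes from O1 with a charge of -0.35 e at the reactant end of the path to O1 with a charge of -0.43 e at the transition state. The calculation also gives a synchronicity of 0.78 at the transition state. Set against the two ends of the path, C6-C2 has made 28% of its change in bond order at the transition state, and O1-C9 has made 45% of its change in bond order. On average the two forming and breaking bonds stand at 36% of their change in bond order. The blind forecast that the transition state would be central does not hold: the transition state is early.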